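What lay before the forecaster were the two drawn molecules, the list of bonds that change, and the method to be used. What it lacked was every number: lengths, bond orders and energies alike.

Who reacts with whom? As the labels go, partner A is `[O-:6][N+:1]#[C:8]Cl`, which bears N1, O6 and C8, and partner B is `C/[CH:2]=[CH:3]\OC`, which bears C2 and C3. In partner A the chlorine sits on C8, and C8, N1 and O6 stand in a row. In partner B the methoxy group sits on C3 and a methyl group on C2. The bond C8-C3 forms and the bond O6-C2 forms, so the product `CO[C@H]1C(Cl)=NO[C@H]1C` holds a ring of five atoms.

How high should the climb be? The forecaster reasoned that the methoxy group would make C2 the nucleophilic end of partner B. It thought that the chlorine would make C8 the electrophilic end of partner A. The best pairing, it argued, would therefore join C2 to C8, whereas the path in question was expected to enjoy weaker orbital stabilisation. The forecaster concluded that the barrier should exceed that of a well-paired case, and that starting from the complex would add to the climb.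

How long should the forming bonds be at the saddle point? The forecaster pictured the carbon-carbon bond as further advanced than the carbon-oxygen bond. It reasoned that the carbon end of partner A would be the softer terminus, and that the carbon-oxygen bond should be the weaker of the two being made.

Where on the path should the saddle point lie? The forecaster reasoned that the reaction would release much energy, so the transition state was expected to come early.

Now the geometry. The optimised saddle point, where the reacting atoms form a ring of five atoms, shows C8-C3 at 2.37 Å at the transition state. On this carbon-carbon distance, the forecast of 2.15 Å for C8-C3 is 0.22 Å shorter than the calculated value. The other contact appears as O6-C2 at 2.35 Å. The forecast of 2.35 Å for O6-C2 is exactly the calculated value and counts as a hit.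

How far have the bonds come? A convention is needed here: charges are IAO charges and bond orders are Wiberg bond orders in the IAO basis, at B3LYP-D3(BJ)/def2-SVP. In these terms C8-C3 has covered 24% of the way to its product bond order at the transition state, and O6-C2 has covered 22% of the way to its product bond order. As for the place of the saddle point on the path, the blind forecast that the transition state would be early holds: the saddle point is early.

What does it cost to reach this point? For all energies, unless something else is named, an energy here is an electronic energy at ωB97M-V/def2-TZVP on geometries from B3LYP-D3(BJ)/def2-SVP in the gas phase, and a barrier is counted from the complex of the two partners. When the energy at the saddle point is split into parts, the 16.5 kcal/mol of electronic energy to distort partner A, the 4.2 kcal/mol of electronic energy to distort partner B and the electronic interaction energy of -14.7 kcal/mol between them add up to the barrier of 6.0 kcal/mol in electronic energy above the separated molecules at B3LYP-D3(BJ)/def2-SVP in the gas phase. From the end minima the calculation finds a -54.5 kcal/mol reaction energy in electronic energy between the minima at the two ends of the path at ωB97M-V/def2-TZVP//B3LYP-D3(BJ)/def2-SVP in the gas phase. Counted from the complex, the step has a barrier in electronic energy above the complex of the two partners at ωB97M-V/def2-TZVP//B3LYP-D3(BJ)/def2-SVP in the gas phase that comes to 16.4 kcal/mol. Regarding that climb, the blind forecast of 16.0 kcal/mol for the barrier in electronic energy above the complex of the two partners at ωB97M-V/def2-TZVP//B3LYP-D3(BJ)/def2-SVP in the gas phase lies 0.4 kcal/mol under the calculated value and counts as a hit.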